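Start with what is drawn. The reactant is `[H]/N=[CH:5]\[C:6](=C)/[C:7](N)=[N:8]/N`. C5 is an imine carbon: it bears one hydrogen and a double bond to a nitrogen that carries a hydrogen of its own. C5 hangs on C6, and C6 also holds a terminal methylene group through a double bond. C6 is joined to C7, which bears an amino group and is doubly bonded to N8. N8 in turn carries an amino group. The product is `[H]/N=[CH:5]\[N:8](N)[C:7](N)=[C:6]=C`. Here the imine carbon sits on nitrogen. C5-N8 forms and C6-C5 breaks. C7-C6 rises to a double bond and C7-N8 drops to a single bond. C6 is then the middle carbon of an allene. The four reacting atoms C5, C6, C7 and N8 make a ring of four at the transition state.

What would one expect from these drawings alone? The forecaster reasoned that N8 has a lone pair and that the imine carbon should accept it. It reasoned that N8 would reach for C5 first, and that the old bond to C6 would stretch only afterwards. With one bond made and one bond lost, the forecaster expected a path in a single stage. The forecaster thought that the allene product should be less stable than the conjugated reactant. It reasoned that such a climb would push the transition state toward the product side, so a late one was expected. The forecaster judged that cleaving a carbon-carbon bond should cost much activation, and that the amino and imine groups could ease it only in part.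

Now walk the path from the reactant end. Two conventions are needed. For the energies, barriers are counted from the minimum at the reactant end of the path; unless something else is named they are given in electronic energy, in the gas phase, at B3LYP-D3(BJ)/def2-SVP. For the bonds, the bond orders are of Wiberg's kind, in the IAO basis and the charges are IAO charges.

The thing to watch on the way up is the distance from N8 to the imine carbon, set against the bond that still ties that carbon to C6. The calculation gives a point on the climb: at 26% of the stretch of the path in which the bonds change the electronic energy at B3LYP-D3(BJ)/def2-SVP in the gas phase is 39.6 kcal/mol above the minimum at the reactant end of the path, with C5-N8 at 1.99 Å (bond order 0.23), C6-C5 at 1.57 Å (0.93).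

Where is the top? By the calculation the transition state comes at 53% of the stretch of the path in which the bonds change. On its position: the blind forecast that the transition state would be late does not hold: judged by how far the bond changes have come, the transition state is central. The height of the top comes out as a barrier of 58.7 kcal/mol in electronic energy above the minimum at the reactant end of the path at B3LYP-D3(BJ)/def2-SVP in the gas phase. A second energy on the same geometry gives a barrier of 60.5 kcal/mol in electronic energy above the minimum at the reactant end of the path at ωB97M-V/def2-TZVP//B3LYP-D3(BJ)/def2-SVP in the gas phase. On the height: the blind forecast of 45.0 kcal/mol for the barrier in electronic energy above the minimum at the reactant end of the path at B3LYP-D3(BJ)/def2-SVP in the gas phase was 13.7 kcal/mol too low.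

Past the top, look again at the same pair of bonds and ask whether the imine carbon has changed hands. The calculation gives a point on the product side: at 75% of the stretch of the path in which the bonds change the electronic energy at B3LYP-D3(BJ)/def2-SVP in the gas phase is 46.3 kcal/mol above the minimum at the reactant end of the path, with C5-N8 at 1.45 Å (bond order 0.96), C6-C5 at 2.39 Å (0.09).

Do the two bonds change one by one? At the top itself C5-N8 is further along than C6-C5 at the transition state. Along the path, C5-N8 is half changed at 43% of the stretch of the path in which the bonds change, and C6-C5 is half changed at 54% of that stretch. On the sequence: the blind forecast that C5-N8 would change before C6-C5 along the path has the numbers leaning in its favour: they put C5-N8 ahead, though not by enough on every measure for a firm call.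

What remains is the number of stages. On the shape of the path: the forecast that the path would run in one stage holds: the path has a single stage.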